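`[CH3:1][OH:6].C[C@H](C(F)(F)F)[CH:3]=[O:8]>>[CH2:1]=[O:6].C[C@H](C(F)(F)F)[CH2:3][OH:8]`

`[CH3:1][OH:6].C[C@H](c1ccoc1)[CH:3]=[O:8]>>[CH2:1]=[O:6].C[C@H](c1ccoc1)[CH2:3][OH:8]`

As drawn, from left to right, either reaction is an uncatalysed transfer of two hydrogens from an alcohol to a carbonyl group.

The alcohol stays the same in the trifluoromethyl member and the 3-furyl member: it is methanol, with C1 as its carbon and O6 as its oxygen, H1 on C1 and H6 on O6. The reacting end of the partner stays the same as well: an aldehyde group, with C3 as its carbon and O8 as its oxygen. In both reactions, H1-C3 forms and H6-O8 forms; H1-C1 breaks and O6-H6 breaks. C1-O6 rises to a double bond and C3-O8 drops to a single bond.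

One group is changed. C3 is bonded to one further carbon, which bears a hydrogen, a methyl group and the changed group. In the trifluoromethyl member that group is one carbon with three fluorines. In the 3-furyl member it is a five-membered ring of four carbons and one oxygen, joined through a ring carbon that is not bonded to the ring oxygen. Either group sits on the carbon next to C3, an atom with no bond made or broken. The products are formaldehyde, from C1 and O6, and a primary alcohol, in which C3 carries the former H1 and O8 carries the former H6.

The numbers compared are electronic energies in the gas phase; a gap is called only where it is larger than 1.0 kcal/mol; each structure is the one optimised at B3LYP-D3(BJ)/def2-SVP, whatever the level of its energy; either member's barrier starts from the separated molecules.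

The trifluoromethyl member comes to a barrier of 19.6 kcal/mol at B3LYP-D3(BJ)/def2-SVP, the 3-furyl member to one of 20.9 kcal/mol: the two lie 1.3 kcal/mol apart, and the trifluoromethyl member has the lower barrier.

At B3LYP-D3(BJ)/def2-TZVP the barrier is 25.2 kcal/mol for the trifluoromethyl member and 26.3 kcal/mol for the 3-furyl member; between the two lies a gap of 1.1 kcal/mol, the trifluoromethyl member being the lower.

The barriers move by +5.6 kcal/mol for the trifluoromethyl member and by +5.4 kcal/mol for the 3-furyl member between B3LYP-D3(BJ)/def2-SVP and B3LYP-D3(BJ)/def2-TZVP; with its sign, as the 3-furyl member's barrier less the trifluoromethyl member's, the gap reads +1.3 kcal/mol and then +1.1 kcal/mol: a move of 0.2 kcal/mol.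

Taking the counted pairs of the class together, 250 pairs of 226 reactions, a gap moves by 0.4 kcal/mol in the median where a barrier moves by 5.5 kcal/mol (sizes alone), and by 0.8 kcal/mol or less in eight pairs of ten; of the 136 pairs whose gap is called at B3LYP-D3(BJ)/def2-SVP, the order is kept at B3LYP-D3(BJ)/def2-TZVP by 104, turned round by none and too close to call for 32; the count holds this pair too.

Turning to a further pair of the class, the estimate of the gap at B3LYP-D3(BJ)/def2-TZVP is the gap at B3LYP-D3(BJ)/def2-SVP, to within 0.8 kcal/mol in eight cases of ten; against a gap's 0.4 kcal/mol, a barrier's own median move is 5.5 kcal/mol: twice as much or more; what is counted is how the change of level carries through a pair, not the error of either level.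

Worked on this pair: a move of 0.2 kcal/mol, within the 0.8 kcal/mol that eight of ten keep; the order of the two holds, with the trifluoromethyl member the lower at B3LYP-D3(BJ)/def2-SVP as at B3LYP-D3(BJ)/def2-TZVP.

How often such an estimate holds was counted on some computed cases of the class; for further cases it may hold less often.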